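For the step `C[c:2]1[n:8][n:4](-c2cccc(F)c2)[c:7](=O)[o:1]1>>C[C:2]#[N+:8][N-:4]c1cccc(F)c1.O=[C:7]=[O:1]`, which bonds change, and how does the step stand among those of its class?

Two bonds break, C2-O1 and N4-C7, and what is new on the product side lies in bonds between atoms that stay joined: C2-N8 and C7-O1. The step drawn here, read from left to right, is a loss of carbon dioxide from a 1,3,4-oxadiazol-2(3H)-one to a nitrile imine.

The reactant `C[c:2]1[n:8][n:4](-c2cccc(F)c2)[c:7](=O)[o:1]1` is a five-membered ring running O1, C2, N8, N4, C7 and back to O1. C2 carries a methyl group, N4 carries a phenyl ring with fluorine meta to N4, and C7 carries an exocyclic carbonyl oxygen. The product side holds two separate molecules. C7 leaves the ring with O1 and the carbonyl oxygen, and C2, N8 and N4 remain as an open chain. That chain is `C[C:2]#[N+:8][N-:4]c1cccc(F)c1`: the methyl group stands on C2, C2 is triple-bonded to N8, and N8 is bonded to N4, which carries the fluorinated phenyl ring. N8 bears a formal positive charge and N4 a formal negative charge, and the molecule as a whole is neutral. The other molecule, `O=[C:7]=[O:1]`, is carbon dioxide, in which C7-O1 rises to a double bond and C7 is double-bonded to the carbonyl oxygen as well.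

The geometries come from B3LYP-D3(BJ)/def2-SVP and stay the same at both levels; a reaction energy is the difference between the separate, relaxed molecules of the two sides; all energies are electronic energies in the gas phase. The reaction energy of this step is 39.4 kcal/mol at B3LYP/def2-SVP, 44.1 kcal/mol at B3LYP-D3(BJ)/def2-SVP: a shift of +4.7 kcal/mol. In this class, with 111 steps counted, the median shift is +4.6 kcal/mol and eight of ten fall between +3.9 kcal/mol and +5.1 kcal/mol; this step, one of those counted, lies inside that span. Given a further step of the class, its reaction energy at B3LYP/def2-SVP plus 4.6 kcal/mol stands for the one at B3LYP-D3(BJ)/def2-SVP; the margin is 0.7 kcal/mol, that span's farthest reach from its median; the margin is on the shift between the two levels alone, not on how accurate either level is. On this step: 39.4 kcal/mol plus 4.6 kcal/mol gives 44.0 kcal/mol, against 44.1 kcal/mol at B3LYP-D3(BJ)/def2-SVP, 0.1 kcal/mol away, inside the margin.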